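Which bonds have to be made and which broken to get from the left side to the right side of `Fc1ccc([C:5]#[N+:2][N-:6][C:7](c2ccccc2)=[O:9])cc1>>Fc1ccc(-[c:5]2[o:9][c:7](-c3ccccc3)[n:6][n:2]2)cc1`?

The step drawn here, read from left to right, is a ring closure of an N-acyl nitrile imine to a 1,3,4-oxadiazole.

One bond has to be made: C5-O9 forms. Nothing has to be broken outright, and no atom leaves its partner. What is gone on the right side is part of the multiple bonding of the left side.

Start with the molecule on the left. It is an open chain of five atoms, running C5, N2, N6, C7, O9. C5 is triple-bonded to N2, and N2 carries a formal positive charge. Its neighbour N6 carries a formal negative charge and is singly bonded to C7. C7 is the carbon of a carbonyl group, doubly bonded to O9. C5 bears a phenyl ring with a fluorine para to the point of attachment, and C7 bears a plain phenyl ring.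

C5 and O9 are the two ends of the chain, so joining them closes a ring of five atoms: two carbons, two adjacent nitrogens and one oxygen. The molecule on the right carries no formal charges, and O9 stands in it between the two carbons that bear the aryl rings. Written with alternating bonds, its ring changes the drawing in three places. C5-N2, triple on the left, is a double bond on the right. N6-C7 rises to a double bond, and C7-O9 drops to a single bond.

The geometries come from B3LYP-D3(BJ)/def2-SVP and stay the same at both levels; electronic energies in the gas phase are used throughout; a reaction energy is the difference between the reactant and the product, each at its lowest located minimum. For this step the calculation gives a reaction energy of -31.8 kcal/mol at B3LYP/def2-SVP and of -32.7 kcal/mol at B3LYP-D3(BJ)/def2-SVP, a shift of -0.9 kcal/mol. Over 134 counted steps of this class, the shift has its median at -0.9 kcal/mol; -1.0 kcal/mol to -0.5 kcal/mol holds eight of ten; this step is among those counted and lies inside that span. Given a further step of the class, take 0.9 kcal/mol off the value at B3LYP/def2-SVP, and the result estimates its reaction energy at B3LYP-D3(BJ)/def2-SVP, give or take 0.4 kcal/mol (how far the span above reaches from its median); what the margin covers is the shift's spread among the counted steps, not the error of either level. Worked on this step, -31.8 kcal/mol less 0.9 kcal/mol makes -32.7 kcal/mol: the value at B3LYP-D3(BJ)/def2-SVP, to the tenth. With the geometries unchanged, a better level, ωB97M-V/def2-TZVP, gives this step a reaction energy of -41.3 kcal/mol.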